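`C[Se:4]CC#N.Clc1ccc([C:7](=[O:8])[O:9][OH:6])cc1`

Trace this oxygen transfer from its reactant end to its product end, and state where the transition state lies and in what sequence the bonds change.

Two bonds have to be made, Se4-O6 and H6-O8, and two have to be broken, O6-H6 and O6-O9, in the reaction `C[Se:4]CC#N.Clc1ccc([C:7](=[O:8])[O:9][OH:6])cc1>>C[Se@:4](CC#N)=[O:6].Clc1ccc([C:7]([OH:8])=[O:9])cc1`. The step drawn here, read from left to right, is an oxidation of a selenide to the selenoxide by a peracid. The selenide `C[Se:4]CC#N` has Se4 joined to a methyl group and to a cyanomethyl group. The peracid `Clc1ccc([C:7](=[O:8])[O:9][OH:6])cc1` carries the chain C7, O9, O6, H6 on a benzene ring with a chlorine atom para to C7, and O8 is doubly bonded to C7. In the selenoxide `C[Se@:4](CC#N)=[O:6]` O6 is bound to Se4 alone. In the acid `Clc1ccc([C:7]([OH:8])=[O:9])cc1` the former H6 is bound to O8, and as drawn O9-C7 rises to a double bond and C7-O8 drops to a single bond. Se4-O6, O6-H6 and O6-O9 meet at O6.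

The path can now be followed from the reactant end. What follows is electronic energy at B3LYP-D3(BJ)/def2-SVP in the gas phase wherever nothing else is named, with each barrier counted from the complex of the two partners. By bond order is meant the Wiberg bond order in the IAO basis, by charge the IAO charge. The atom to watch on the path is O6, with its contacts to Se4, H6 and O9, and beside them the contact of H6 to O8. The point at 4% of the stretch of the path in which the bonds change has an electronic energy at B3LYP-D3(BJ)/def2-SVP in the gas phase of 6.4 kcal/mol above the complex of the two partners, with 2.63 Å for Se4-O6 (bond order 0.08), 1.77 Å for H6-O8 (0.09), 0.99 Å for O6-H6 (0.75), 1.46 Å for O6-O9 (0.90).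

Where does the transition state lie? 43% of the stretch of the path in which the bonds change lies before the transition state. The climb to it is a barrier of 11.9 kcal/mol above the complex of the two partners, in electronic energy at B3LYP-D3(BJ)/def2-SVP in the gas phase. Beside that climb stands a barrier of 19.7 kcal/mol above the complex of the two partners, in electronic energy at ωB97M-V/def2-TZVP//B3LYP-D3(BJ)/def2-SVP in the gas phase. How far have the forming and breaking bonds come there? Early or late is judged here by the bond orders: on average the four forming and breaking bonds have come 26% of their way at the transition state (early under 40%, late over 60%), which makes it early; the place on the way, in per cent of the stretch, is a second measure. Which of the new bonds has come further at the transition state, Se4-O6 or H6-O8? At the transition state, H6-O8 is less advanced than Se4-O6. And which of the breaking bonds, O6-O9 or O6-H6? At the transition state, O6-H6 is less advanced than O6-O9.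

The next place to read is O6 again, at Se4-O6 and O6-O9. The point at 51% of the stretch of the path in which the bonds change has an electronic energy at B3LYP-D3(BJ)/def2-SVP in the gas phase of 11.5 kcal/mol above the complex of the two partners, with 2.17 Å for Se4-O6 (bond order 0.53), 1.66 Å for H6-O8 (0.15), 1.01 Å for O6-H6 (0.71), 1.89 Å for O6-O9 (0.44). The point at 51% of that stretch is not the path's end: its energy stands 52.2 kcal/mol above the minimum at the product end of the path. The calculation finds a -40.7 kcal/mol reaction energy between the minima at the two ends of the path, in electronic energy at B3LYP-D3(BJ)/def2-SVP in the gas phase.

Do the bonds change together or one after the other? Along the path O6-O9 changes before O6-H6, and along the path H6-O8 lags behind Se4-O6. Along the path H6-O8 and O6-H6 change together. How far into the stretch does each bond reach the midpoint of its change? O6-O9 reaches half of its change at 47% of the stretch of the path in which the bonds change, and Se4-O6 reaches half of its change at 57% of that stretch. H6-O8 reaches half of its change at 89% of that stretch, and O6-H6 reaches half of its change at 91% of that stretch. Along the path the bonds change in one stage.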